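Question: how high is the barrier for the rearrangement `O=[C:2](O)[C@H:7]1C[C@@H:3](O)[C:4]1=O>>O=[C:2](O)[C:4](=O)[C@H:7]1C[C@H:3]1O`, how long are C2-C4 and C3-C4 at the saddle point, and where on the path does that saddle point lie?

The forecaster could see the two drawn structures, the list of bonds that change, and the method and medium that were asked for. It could see no energy, no length and no bond order from the calculation. What the drawings show is this. The reactant `O=[C:2](O)[C@H:7]1C[C@@H:3](O)[C:4]1=O` is a four-membered carbon ring. In it C7 carries the carboxyl group through C2, C4 is the ketone carbon, and C3 carries a hydroxyl group. C4 is joined to both C7 and C3. In the product `O=[C:2](O)[C:4](=O)[C@H:7]1C[C@H:3]1O` the ring has three members. C4 now stands outside it, still attached to C7, and it bears the carboxyl carbon C2. To get there, C7-C2 breaks and C3-C4 breaks, while C2-C4 forms and C3-C7 forms. The link between C4 and C7 is drawn on both sides of the arrow.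

The forecaster reasoned that both exchanges would happen in one event across the retained link between C4 and C7. It pictured C2 and C3 each bridging that pair of atoms. The forecaster argued that such a double migration should be costly, because both migrating carbons would have to be partly bonded to two centres at once. The ketone at C4 was thought to help by accepting the incoming C2, and the hydroxyl group on C3 was expected to support positive character on the migrating C3. The forecaster judged that the acid group would make C2 a reluctant migrating carbon, so that this help would be offset. The forecaster assumed that trading one small ring for another should leave the energy of the two ends close to each other, so that the saddle point should sit near the middle of the path. The forming C2-C4 and the breaking C3-C4 were therefore expected to be stretched to the same length.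

Now the calculation, starting with geometry. The reacting atoms form a ring of four atoms at the saddle point. For reference, the bond that has to open starts with C3-C4 at 1.55 Å at the reactant end of the path. The optimised saddle point has C3-C4 at 2.07 Å at the transition state. The forecast of 2.05 Å for C3-C4 is 0.02 Å shorter than the calculated value and counts as a hit. The new bond to the carboxyl carbon is found with C2-C4 at 1.76 Å, on its way to C2-C4 at 1.55 Å at the product end of the path. On this distance, the blind forecast of 2.05 Å for C2-C4 at the transition state is 0.29 Å longer than the calculated value. The other two distances complete the four-atom ring: C7-C2 at 2.03 Å and C3-C7 at 2.30 Å.

How far has each bond come? A word on terms: by bond order is meant the Wiberg bond order in the IAO basis, by charge the IAO charge, at B3LYP-D3(BJ)/def2-SVP. For the carboxyl shift, C7-C2 has covered 63% of the way to its product bond order at the transition state, and C2-C4 has covered 63% of the way to its product bond order. For the ring contraction, C3-C4 has covered 60% of the way to its product bond order, whereas C3-C7 has covered 14% of the way to its product bond order. As to the sequence, along the path C3-C4 changes before C3-C7, and the path runs in one stage. Over all of them, on average the four forming and breaking bonds stand at 50% of their change in bond order at the transition state. Regarding the place of the saddle point, the blind forecast that the transition state would be central holds: this is a central transition state.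

The energies remain, and their convention comes with them: barriers are counted from the minimum at the reactant end of the path; unless something else is named they are given in electronic energy, in the gas phase, at ωB97M-V/def2-TZVP//B3LYP-D3(BJ)/def2-SVP. Between the two ends the calculation finds a reaction energy in electronic energy between the minima at the two ends of the path at ωB97M-V/def2-TZVP//B3LYP-D3(BJ)/def2-SVP in the gas phase that comes to 9.2 kcal/mol. At this level the step is more uphill than the forecaster expected when it put the two ends close in energy. For the climb itself, on the geometries optimised at B3LYP-D3(BJ)/def2-SVP, the saddle point's and those of the minima on both sides, the barrier in electronic energy above the minimum at the reactant end of the path in the gas phase comes to 74.2 kcal/mol at B3LYP-D3(BJ)/def2-SVP, 79.2 kcal/mol at M06-2X/def2-TZVP and 80.6 kcal/mol at ωB97M-V/def2-TZVP. The blind forecast of 50.0 kcal/mol for the barrier in electronic energy above the minimum at the reactant end of the path at ωB97M-V/def2-TZVP//B3LYP-D3(BJ)/def2-SVP in the gas phase lies 30.6 kcal/mol under the calculated value.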